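The question is what happens, bond by bond, along the path of the reaction `CO[C:3](=O)[C@:5]1(C)[CH:4]=[CH:7][C:1](c2ccoc2)=[CH:6]1>>CO[C:3](=O)[C@H:4]1[C:5](C)=[CH:6][C:1](c2ccoc2)=[CH:7]1`.

The reactant is built on a five-membered carbon ring, a cyclopentadiene. Its quaternary carbon C5 carries a methyl group and the ester group, bound through the carbonyl carbon C3. Next to C5 stand C4 and C6, each bearing one hydrogen. C4 is double-bonded to C7, C6 is double-bonded to C1, and C1 bears the furyl group. As drawn, C3-C5 breaks and C3-C4 forms, so the ester group moves to the neighbouring ring carbon. C4-C7 drops to a single bond and C1-C6 drops to a single bond, while C5-C6 rises to a double bond and C7-C1 rises to a double bond. The step drawn here, read from left to right, is a [1,5]-sigmatropic shift of an acyl group around a cyclopentadiene ring.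

From the structures one would expect no intermediate. The forecaster reasoned that C3 could bridge C4 and C5 at once, so the path should run in one stage through one transition state. The forecaster thought that the electrophilic carbonyl carbon could interact with both ring carbons, and it expected this to keep the barrier well below that of a hydrogen or alkyl shift. The forecaster judged that the product diene would be more substituted and, mistakenly, better conjugated (the conjugated system is the same in reactant and product); it expected a mildly exothermic step with the transition state near the middle of the path. The forecaster expected the breaking of C3-C5 and the forming of C3-C4 to be coupled, with neither bond change leading the other.

Now to the path itself. Barriers are counted from the minimum at the reactant end of the path; unless something else is named they are given in electronic energy, in the gas phase, at B3LYP-D3(BJ)/def2-SVP. By bond order is meant the Wiberg bond order in the IAO basis, by charge the IAO charge.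

Look at the distances from C3 to C4 and to C5. At 1% of the stretch of the path in which the bonds change the electronic energy at B3LYP-D3(BJ)/def2-SVP in the gas phase is 7.3 kcal/mol above the minimum at the reactant end of the path, with C3-C4 at 2.26 Å (bond order 0.06), C3-C5 at 1.56 Å (0.87).

Where does the transition state lie? The transition state comes at 51% of the stretch of the path in which the bonds change. The blind forecast that the transition state would be central holds: judged by how far the bond changes have come at the transition state, 50% on average (under 40% early, over 60% late), the transition state is central; the per cent of the stretch says where it lies on the way, which is another measure.

Turning to the two bonds at C3, C3-C5 is half changed at 48% of the stretch of the path in which the bonds change, and C3-C4 is half changed at 54% of that stretch. As for the sequence, the blind forecast that the two bonds would change together along the path has the numbers leaning against it: they put the breaking of C3-C5 ahead, though not by enough on every measure for a firm call. On the shape of the path, the forecast that the path would run in one stage holds: along the path the bonds change in one stage.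

How high is the climb? The calculation gives a 31.8 kcal/mol barrier in electronic energy above the minimum at the reactant end of the path at ωB97M-V/def2-TZVP//B3LYP-D3(BJ)/def2-SVP in the gas phase. Beside it stands a 29.0 kcal/mol barrier in electronic energy above the minimum at the reactant end of the path at B3LYP-D3(BJ)/def2-SVP in the gas phase. The blind forecast of 26.0 kcal/mol for the barrier in electronic energy above the minimum at the reactant end of the path at B3LYP-D3(BJ)/def2-SVP in the gas phase came out 3.0 kcal/mol too low.

Look again at C3-C4 and C3-C5. At 98% of the stretch of the path in which the bonds change the electronic energy at B3LYP-D3(BJ)/def2-SVP in the gas phase is 6.3 kcal/mol above the minimum at the reactant end of the path, with C3-C4 at 1.55 Å (bond order 0.88), C3-C5 at 2.27 Å (0.05). At 98% of that stretch the path is not yet at its end: the energy there lies 8.8 kcal/mol above the minimum at the product end of the path. The step has a reaction energy in electronic energy between the minima at the two ends of the path at B3LYP-D3(BJ)/def2-SVP in the gas phase that comes to -2.5 kcal/mol.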